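The fork is one of orientation. The diene `CO[C:9]([CH:6]=[CH2:1])=[CH2:5]` and the aldehyde `FC(F)(F)[CH:3]=[O:4]` are the same on both paths, and each path closes a six-membered ring holding one oxygen atom. What differs is which end of the diene meets which end of the carbonyl group.

The diene has two methylene ends. C1 hangs on C6, which carries only hydrogen. C5 hangs on C9, the carbon that bears the methoxy group. The aldehyde offers C3, which carries the trifluoromethyl group, and the carbonyl oxygen O4.

On path 1 the new bonds are C1-C3 and C5-O4, and the product is `CO[C:9]1=[CH:6][CH2:1][C@H:3](C(F)(F)F)[O:4][CH2:5]1`. Here the ring oxygen ends up on the methylene next to the methoxy-bearing carbon. On path 2 the new bonds are C5-C3 and C1-O4, and the product is `CO[C:9]1=[CH:6][CH2:1][O:4][C@H:3](C(F)(F)F)[CH2:5]1`. Here the carbon with the trifluoromethyl group ends up on that methylene. The remaining changes read the same way in both drawings. The diene's two double bonds become single bonds, the link between C6 and C9 becomes a double bond, and the carbonyl double bond C3-O4 drops to a single bond.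

Three things are open. How close have the partners come at each transition state? How far has each new bond got there? How high is each barrier?

Take path 1. The optimised saddle point has 2.03 Å for C1-C3 and 2.09 Å for C5-O4 at the transition state of path 1. Distances alone say nothing on how much bonding there is, and for that a definition is needed: the bond orders are of Wiberg's kind, in the IAO basis, at B3LYP-D3(BJ)/def2-SVP. By that count, C1-C3 stands at 48% of its change in bond order at the transition state of path 1, and C5-O4 stands at 34% of its change in bond order. As for where the saddle point lies along the way, the transition state of path 1 is central.

Now path 2. Its saddle point shows 1.96 Å for C5-C3 and 2.35 Å for C1-O4 at the transition state of path 2. In terms of bonding, C5-C3 stands at 49% of its change in bond order, while C1-O4 stands at 20% of its change in bond order. Which of its two new bonds has come further? The calculation finds that C5-C3 is further along than C1-O4 at the transition state of path 2. On the position of the saddle point, the transition state of path 2 is early.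

The next question is what each product is worth in energy, and that needs a convention: the level is ωB97M-V/def2-TZVP//B3LYP-D3(BJ)/def2-SVP in the gas phase and the energies are given in electronic energy, unless something else is named; a barrier is counted from the separated molecules. Do the two ring products differ in what they give back? According to the computed values, the reaction energy in electronic energy between the separate, relaxed molecules of the two sides at ωB97M-V/def2-TZVP//B3LYP-D3(BJ)/def2-SVP in the gas phase on path 2, -36.5 kcal/mol, and that on path 1, -35.7 kcal/mol, are about the same.

That leaves the barriers, both counted from the same pair of molecules. The comparison comes out like this: going from path 2 to path 1 raises the barrier in electronic energy above the separated molecules at ωB97M-V/def2-TZVP//B3LYP-D3(BJ)/def2-SVP in the gas phase by 8.9 kcal/mol, from 13.2 kcal/mol to 22.1 kcal/mol. On that basis path 2 is favoured over path 1, of the paths computed.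

A practical reader will ask what the energies look like when they are taken straight from the method used for the geometries. There, the barrier in electronic energy above the separated molecules at B3LYP-D3(BJ)/def2-SVP in the gas phase on path 2, 6.9 kcal/mol, is lower than that on path 1, 15.5 kcal/mol.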